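What did the forecaster have to work with? I start there. It saw the two structures, the bonds that change, the level and the medium. It saw no number from the calculation.

I read the same structures. The reactant is `C/[N:1]=[C:6](O)\[CH:8]=[CH:9]\N`. A methyl group sits on N1. A hydroxyl group sits on C6. An amino group sits on C9. The chain runs from N1 through C6 and C8 to C9. The product is `C[N:1]1[C:6](O)=[CH:8][CH:9]1N`. C9-N1 forms, so a ring of four atoms closes. C6-N1 drops to a single bond. C6-C8 rises to a double bond. C8-C9 drops to a single bond. That is the whole step as drawn.

Now the forecaster's reasoning. The forecaster pictured a four-electron electrocyclic closure in which the two chain ends would twist as the new bond is made. The forecaster reasoned that the small unsaturated ring should be costly in energy. It reasoned that the conjugated chain would be given up for an isolated double bond in that ring. The forecaster concluded that the closure should be markedly endothermic. The forecaster inferred that the transition state should therefore be late, and that the ring should already be largely developed there. The forecaster thought that the hydroxyl and amino groups would do little to help. It thought that the methyl group on nitrogen would have to swing round during the twist. The forecaster therefore expected a barrier somewhat above that of the plain all-carbon closure. For the new bond the forecaster expected a length a bit below that of the all-carbon analogue, since it thought nitrogen the smaller atom and expected a late saddle point.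

Now I move to the saddle point itself. The reacting atoms form a ring of four atoms there. The calculation gives a C9-N1 distance of 2.16 Å at the transition state. At the other end of the path it gives a C9-N1 distance of 1.56 Å at the product end of the path. The saddle point carries a single imaginary frequency of 376i cm-1. On the course of the path, the path runs in one stage.

How far has the new bond come? I fix the convention before I answer: charges are IAO charges and bond orders are Wiberg bond orders in the IAO basis, at B3LYP-D3(BJ)/def2-SVP. The calculation gives a C9-N1 bond order of 0.41 at the transition state, and C9-N1 has made 44% of its change in bond order. The other ring bonds show a C8-C9 bond order of 1.16, a C6-C8 bond order of 1.51 and a C6-N1 bond order of 1.25.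

Then the energies. One convention again: barriers are counted from the minimum at the reactant end of the path; unless something else is named they are given in electronic energy, in the gas phase, at ωB97M-V/def2-TZVP//B3LYP-D3(BJ)/def2-SVP. The calculation gives a barrier of 45.4 kcal/mol in electronic energy above the minimum at the reactant end of the path at ωB97M-V/def2-TZVP//B3LYP-D3(BJ)/def2-SVP in the gas phase. For the step as a whole it gives a reaction energy of 25.5 kcal/mol in electronic energy between the minima at the two ends of the path at ωB97M-V/def2-TZVP//B3LYP-D3(BJ)/def2-SVP in the gas phase.

Now the verdicts, one at a time. On the height of the climb: the blind forecast of 44.0 kcal/mol for the barrier in electronic energy above the minimum at the reactant end of the path at ωB97M-V/def2-TZVP//B3LYP-D3(BJ)/def2-SVP in the gas phase came out 1.4 kcal/mol too low, which counts as a hit. On the place of the saddle point along the path: the blind forecast that the transition state would be late does not hold: this is a central transition state. On the length of the new bond: the blind forecast of 2.05 Å for C9-N1 at the transition state came out 0.11 Å too short, which counts as a hit.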